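The two reactants are `N[C:9](O)=[O:5]` and `C[C:6](C)=[CH2:1]`. In the first, the carbonyl carbon C9 bears an amino group and a hydroxyl group beside its double bond to O5. In the second, C6 carries two methyl groups and is doubly bonded to the methylene carbon C1. Both channels close a ring of four atoms out of C1, C6, O5 and C9, and they differ in which end of the alkene meets which end of the carbonyl group. On channel 2 the bonds C1-C9 and C6-O5 form, giving `C[C:6]1(C)[O:5][C@:9](N)(O)[CH2:1]1`. On channel 1 the bonds C6-C9 and C1-O5 form, giving `C[C:6]1(C)[C:9](N)(O)[O:5][CH2:1]1`. In either product the former double bonds C6-C1 and C9-O5 are drawn as single bonds of the ring.

From the structures alone the forecaster reasoned that such a ring closure would be strongly polarised. It thought that the alkene would act as the nucleophile through its methylene carbon, and that the carbonyl carbon would be the electrophilic site. The forecaster argued that channel 2 would place the developing positive charge on the carbon with the two methyl groups, where it should be well stabilised. It reasoned that channel 1 would put that charge on a primary carbon, which the methyl groups could not help. The forecaster also judged that the carbon-carbon bond of channel 1 would have to join two carbons that each become fully substituted, with less room than at the methylene carbon. Both effects were expected to push toward a lower barrier on channel 2, with a clear gap.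

The geometries at the two saddle points come next. The calculation gives 1.85 Å for C1-C9 and 2.14 Å for C6-O5 at the transition state of channel 2. For the other ring closure it gives 2.09 Å for C6-C9 and 1.88 Å for C1-O5 at the transition state of channel 1. On how far the bonds have changed, the bond orders are of Wiberg's kind, in the IAO basis, at B3LYP-D3(BJ)/def2-SVP on the data set's geometries. On the two forming bonds of the one channel: at the transition state of channel 2, C6-O5 is less advanced than C1-C9. The evenness of the bond changes is captured by one index: the synchronicity at the transition state of channel 1, 0.94, is larger than that at the transition state of channel 2, 0.59. On the mean advance of the forming bonds: the mean share of their change in bond order that the two forming bonds have made at the transition state of channel 1, 41%, and that at the transition state of channel 2, 40%, are about the same. On the position of each saddle point: the transition state of channel 2 is early, and the transition state of channel 1 is central.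

For the heights, energies are given in electronic energy at B3LYP-D3/TZVP in the gas phase, unless something else is named, and a barrier is counted from the separate reactants, each as the data set optimised it on its own. The energies are the RGD1 data set's own, at B3LYP-D3/TZVP; the set assigned each saddle point to its reaction with a trained classifier and reports no path followed from any of them at a DFT level; bond orders and charges are ours, at B3LYP-D3(BJ)/def2-SVP on the data set's geometries. On which barrier lies below the other: the blind forecast that channel 2 would have the lower barrier holds: the barrier in electronic energy at B3LYP-D3/TZVP in the gas phase (above the separate reactants, each as the data set optimised it on its own) on channel 2, 51.1 kcal/mol, is lower than that on channel 1, 60.4 kcal/mol. According to the calculation, the barrier in electronic energy at B3LYP-D3/TZVP in the gas phase (above the separate reactants, each as the data set optimised it on its own) of channel 2 lies 9.3 kcal/mol below that of channel 1. On the size of that gap: the blind forecast of 8.0 kcal/mol for the gap by which channel 2 would lie below the other, both barriers taken in electronic energy at B3LYP-D3/TZVP in the gas phase (above the separate reactants, each as the data set optimised it on its own), came out 1.3 kcal/mol too small, which counts as a hit. The two product sides can be set side by side as well: the reaction energy in electronic energy at B3LYP-D3/TZVP in the gas phase (between the molecules of the two sides, each as the data set optimised it on its own) on channel 1, 15.4 kcal/mol, is higher than that on channel 2, 11.3 kcal/mol. No winner is named among these channels: the data set holds further channels from this reactant that are not told here.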